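A: Here is the step as drawn: `c12ccc(NC(/[CH:9]=[CH:7]/c3ccco3)=O)cc2COC1=O.[CH:2]1=[CH:3][CH:1]=[CH:5]C1.c1(c(=O)c(=O)c1Nc1ccccc1)Nc1ccccc1>>[C@@H:7]1([C@H:9](C(=O)Nc2ccc3C(=O)OCc3c2)[C@H:5]2C[C@@H:2]1[CH:3]=[CH:1]2)c1occc1.c1ccc(cc1)Nc1c(c(c1=O)=O)Nc1ccccc1`. In the substrate, C9 and C7 share a double bond. C9 carries the amide carbonyl and C7 carries the furan ring. In the cyclopentadiene, C2-C3 and C1-C5 are double bonds, with the single bond C3-C1 between them.

B: What changes between the two sides of the drawing?

A: C7-C2 and C9-C5 form. C9-C7, C2-C3 and C1-C5 drop to single bonds, and C3-C1 turns into a double bond. The diphenylsquaramide stands unchanged on both sides. In kind, the step is a Diels-Alder reaction of an unsaturated carbonyl compound with a squaramide beside it.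

B: How did the blind forecast reason from that?

A: The forecaster was shown the drawings, the changing bonds, the method and the questions, and no number. The forecaster reasoned that the amide was a weak acceptor because its nitrogen donated into the carbonyl. It thought the furan ring also donated into the alkene and that this conjugation would be partly lost at the saddle point. The forecaster expected substitution at C7 to push the barrier up as well. All this should put the barrier above that of a simple acrylate.

B: And the diphenylsquaramide?

A: The forecaster reasoned that it would bind the amide carbonyl oxygen and draw electron density from that group. That should lower the acceptor orbital of the alkene and make C7 more electrophilic. The forecaster expected this binding to bring the barrier down.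

B: What about the two new bonds?

A: The forecaster argued that polarization from the carbonyl would favour bond formation at C7. It expected C7-C2 to be the shorter bond at the saddle point and C9-C5 the longer one. The forecaster thought donation from the furyl group would moderate that difference.

B: How high is the climb in the calculation?

A: Behind both geometries and energies stands the neural network potential OrbMol v2. The potential was built to copy ωB97M-V with def2-TZVPD. A small network trained on like steps at the potential's target DFT level corrected both geometries and energies. Values are gas-phase electronic energy, measured from the minimum at the start of the path; at the reactant end the molecules form a single complex. This step has a barrier that comes to 23.6 kcal/mol. The blind forecast of 18.0 kcal/mol for the barrier lay 5.6 kcal/mol too low. The start is one located arrangement of the partners, in one conformer, which need not be the lowest.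

B: And the energy of the whole step?

A: The calculation places it at an energy of reaction of -17.1 kcal/mol between the two end minima, where the products remain together as one complex.

B: How do the bonds look at the transition state?

A: Bond orders are of Wiberg's kind, from GFN2-xTB. The two new bonds appear as C7-C2 with a bond order of 0.35 at the saddle point and C9-C5 with a bond order of 0.29. The substrate contributes C9-C7 with a bond order of 1.40. The cyclopentadiene ring has C2-C3 with a bond order of 1.44, C3-C1 with a bond order of 1.41 and C1-C5 with a bond order of 1.46.

B: What do the new bonds measure once made?

A: The optimised structures give a C7-C2 distance of 1.57 Å at the path's end and C9-C5 at 1.57 Å at the product end.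

B: And at the saddle point?

A: One distance is C7-C2 at 2.15 Å at the saddle. The forecast of 2.08 Å for C7-C2 turned out 0.07 Å too short. The other is C9-C5 at 2.26 Å at the transition state. The guess of 2.45 Å for C9-C5 turned out 0.19 Å too long. The drawing leaves out a hydrogen bond from a hydrogen on nitrogen of the diphenylsquaramide to a carbonyl oxygen (two bonds from C9), present at the saddle point and at the end. The drawing leaves out a hydrogen bond from another hydrogen on nitrogen of the diphenylsquaramide to a carbonyl oxygen (two bonds from C9), present at all three points.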